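Exam question: along the path of the step `[Cl:1][C:4][Cl:2].FC(F)(F)[C:9]#[C:7]C1OCCO1>>FC(F)(F)[C:9]1=[C:7](C2OCCO2)[C@@:4]1([Cl:1])[Cl:2]`, how high is the barrier and how do the bonds change?

C4 carries the two chlorine atoms Cl1 and Cl2 and nothing else. C9 bears the trifluoromethyl group. C7 bears the dioxolane ring, attached through the ring carbon between its two oxygen atoms. C9 and C7 share the triple bond of the alkyne. The new bonds are C4-C9 and C4-C7, and C9-C7 is drawn double on the right. The drawn product holds a three-membered ring with both chlorine atoms on one carbon. As drawn, from left to right, this step is an addition of a singlet carbene to an alkyne (a cyclopropene forms).

From these structures the forecaster reasoned that the carbene would be electrophilic. It argued that the trifluoromethyl group on C9 would drain density from the triple bond. Alkynes should also be slower partners than alkenes, so a real barrier should stand above the complex. Bond formation to C7 would push positive character onto C9, next to the trifluoromethyl group. Bond formation to C9 would leave that character on C7, where it should be less destabilised. The forecaster concluded that C4-C9 should change before C4-C7. Ring closure should release energy while the new bonds would still be long at the saddle point, so the transition state should sit early. The forecaster pictured one continuous motion with no intermediate, so the path would run in one stage.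

Now to the calculation. The level is B3LYP-D3(BJ)/def2-SVP in the gas phase and the energies are given in electronic energy, unless something else is named; a barrier is counted from the complex of the two partners. For the bonds, by bond order is meant the Wiberg bond order in the IAO basis.

Where on the path does the transition state lie? The transition state lies at 20% of the stretch of the path in which the bonds change. The blind forecast that the transition state would be early holds: the two forming bonds have made 17% of their change in bond order at the transition state, on average: by that measure (under 40% early, over 60% late) it is early; where it lies on the way, in per cent of the stretch, is another measure.

How far along are C4-C9 and C4-C7 at the transition state? At the transition state, C4-C9 and C4-C7 are about equally far along. Bond by bond, C4-C9 reaches half of its change at 38% of the stretch of the path in which the bonds change, and C4-C7 reaches half of its change at 47% of that stretch. Now the sequence. The blind forecast that C4-C9 would change before C4-C7 along the path has the numbers leaning in its favour: they put C4-C9 ahead, though not by enough on every measure for a firm call.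

How high is the barrier? The calculation gives a barrier in electronic energy above the complex of the two partners at ωB97M-V/def2-TZVP//B3LYP-D3(BJ)/def2-SVP in the gas phase that comes to 4.1 kcal/mol. Beside it stands a barrier in electronic energy above the complex of the two partners at B3LYP-D3(BJ)/def2-SVP in the gas phase that comes to 1.6 kcal/mol. The blind forecast of 12.0 kcal/mol for the barrier in electronic energy above the complex of the two partners at B3LYP-D3(BJ)/def2-SVP in the gas phase came out 10.4 kcal/mol too high.

The atoms to watch along the path are C4, C9 and C7. 25% into the stretch of the path in which the bonds change, the electronic energy at B3LYP-D3(BJ)/def2-SVP in the gas phase stands at 1.5 kcal/mol above the complex of the two partners; C4-C9 is 2.20 Å long (bond order 0.26), C4-C7 is 2.69 Å long (0.21). The same atoms deserve a second look further on. 99% into that stretch the energy stands at -44.8 kcal/mol; C4-C9 is 1.43 Å long (bond order 1.03), C4-C7 is 1.69 Å long (0.85).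

The point at 99% of that stretch is not the path's end: its energy stands 23.2 kcal/mol above the minimum at the product end of the path. For the whole step the calculation finds a reaction energy of -68.0 kcal/mol in electronic energy between the minima at the two ends of the path at B3LYP-D3(BJ)/def2-SVP in the gas phase. The blind forecast that the path would run in one stage holds: the path has a single stage.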